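`c1ccccc1[CH2:7][N:2]([C:1](=[O:3])[c:4]1c(ccn[cH:5]1)O)[CH2:6]c1ccccc1`

Start at C1-N2, the bond joining the carbonyl carbon to the amide nitrogen, for this is the axis you are going to turn. Here is the whole molecule: `c1ccccc1[CH2:7][N:2]([C:1](=[O:3])[c:4]1c(ccn[cH:5]1)O)[CH2:6]c1ccccc1`. What happens here is a rotation about the bond from carbon to nitrogen in a tertiary amide. Now walk outward from that axis. On its nitrogen end, N2 carries two benzyl groups: C6 and C7 are their methylene carbons, and each leads on to a phenyl ring. On its carbon end, C1 holds O3 and reaches through C1-C4 into a pyridine ring. There C4 has C5 on one flank, itself bonded to the ring nitrogen, and a ring carbon bearing a hydroxyl group on the other. The source of the energies and structures is OrbMol v2, which is a neural network potential. What does the drawing leave open? First, which benzyl group lies beside O3, and does that change along the way? C6 and C7 trade places: C6 is on the side of O3 in the starting form, C7 in the final form. The drawing makes C6 and C7 equivalent: the two ends differ only in how the rest is folded. Next, what becomes of the axis and its carbonyl as you turn? In the starting form C1-N2 is 1.36 Å, at the top of the barrier 1.42 Å, in the final form 1.36 Å. C1-O3 is 1.24 Å in the starting form, 1.22 Å at the top of the barrier and 1.24 Å in the final form. And what about the three bonds at nitrogen, do they keep their arrangement? The total of the bond angles around N2 reads about 340° at the top of the barrier, against 358° in the starting form and 358° in the final form. Just one of the two paths over the top was followed. Follow the two arms around the axis, taking the torsions in turn. The torsion O3-C1-N2-C7 reads 66° at the top of the barrier, against about 160° in the starting form and about 10° in the final form. The dihedral angle O3-C1-N2-C6 is about -5° in the starting form, -67° at the top of the barrier and about -155° in the final form. At the midpoint of the journey, which way do the arms point? At the top of the barrier C6 and C7 straddle the carbonyl plane and lean toward O3. Does the pyridine ring sit idle through all this? A turn about C1-C4 comes with the motion. At the top of the barrier the departure from flat about C1-C4 comes to about 0°; it is about 30° in the starting form and about 35° in the final form. What about the arms themselves, do they merely ride along? The group joined through N2-C7 turns as well. Finally, what does the whole trip cost you? The measure is gas-phase electronic energy, from the starting form. The turn demands a climb of 14.3 kcal/mol to the saddle point. The barrier comes from one starting conformer. The end lies at 0.8 kcal/mol against the start, which counts as level. The potential was fitted to ωB97M-V/def2-TZVPD.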